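Two substituents, a methyl group and a pyridine ring, sit on the same ring carbon of the beta-lactone, as the drawn reaction shows: `C[C@@:4]1(c2cccnc2)[CH2:9][C:3](=O)[O:5]1>>C[C:4](c1cccnc1)=[CH2:9].O=[C:3]=[O:5]`. The step drawn here, read from left to right, is a loss of carbon dioxide from a beta-lactone ([2+2] cycloreversion to an alkene).

The reactant, `C[C@@:4]1(c2cccnc2)[CH2:9][C:3](=O)[O:5]1`, holds a four-membered ring of three carbons and one oxygen. Its ring atoms are C4, C9, C3 and O5, linked in that sequence. C4 is a quaternary carbon: it bears the methyl group, the pyridine ring, the ring oxygen O5 and the methylene carbon C9, and it is a stereocentre in the drawing. The pyridine ring is joined to C4 through a ring carbon that is separated from the ring nitrogen by one ring carbon. That nitrogen has no bond that changes in this step. C9 carries two hydrogens and has no substituent beyond its two ring neighbours, C4 and C3. C3 is the carbonyl carbon of the lactone, with a doubly bonded oxygen outside the ring, and O5 is singly bonded to both C3 and C4.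

Two bonds break, C9-C3 and C4-O5, and these two share no atom. No bond forms between atoms that were unbonded in the reactant. C9-C4 rises to a double bond, and O5-C3 rises to a double bond. What is new stands in the two products: the alkene `[CH2:9]=[C:4](C)c1cccnc1`, with the methyl group and the pyridine ring on C4 and no stereocentre there, and `O=[C:3]=[O:5]`, whose carbon C3 bears two double bonds to oxygen.

Counted from the reactant at its lowest located minimum: electronic energies, gas phase, geometries from B3LYP-D3(BJ)/def2-SVP throughout. This step's barrier reads 31.4 kcal/mol at B3LYP-D3(BJ)/def2-SVP and 27.7 kcal/mol at B3LYP-D3(BJ)/def2-TZVP, a move by -3.7 kcal/mol. Eight of ten of the 166 steps of its class computed alike show a move between -3.9 kcal/mol and -2.3 kcal/mol, with a median of -3.1 kcal/mol: this step lies inside that span. In eight of ten or more of these steps the class's median, added to the barrier at B3LYP-D3(BJ)/def2-SVP, gave the barrier at B3LYP-D3(BJ)/def2-TZVP to within 0.8 kcal/mol: on a next step of the class computed alike allow for that much. For this step the sum is 28.3 kcal/mol and the barrier at B3LYP-D3(BJ)/def2-TZVP 27.7 kcal/mol: 0.6 kcal/mol apart, within the allowance. This step's barrier is better taken from ωB97M-V/def2-TZVP, which on the same geometries gives 37.6 kcal/mol.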